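The left-hand partner, `[CH:7]#[N+:4][CH2-:6]`, has three heavy atoms in a row. C7 carries one hydrogen and a triple bond to N4, N4 bears the positive charge, and C6 is a methylene end with the negative charge. The right-hand partner, `C1C[C:2](=[O:9])CCO1`, is a six-membered ring with one ring oxygen. Its carbonyl carbon C2 holds a double bond to O9 and has a methylene group on each side.

What do these two partners make? The step as drawn is `[CH:7]#[N+:4][CH2-:6].C1C[C:2](=[O:9])CCO1>>C1C[C:2]2(CCO1)[CH:7]=[N:4][CH2:6][O:9]2`. C7-C2 forms, C6-O9 forms, C7-N4 drops to a double bond, and C2-O9 drops to a single bond. The product has a five-membered ring and a six-membered ring that share one carbon. As drawn, from left to right, this step is a 1,3-dipolar cycloaddition of a nitrile ylide to a carbonyl group.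

How high is the saddle point on the way there, and what does the word barrier mean for it? Energies are given in electronic energy at ωB97M-V/def2-TZVP//B3LYP-D3(BJ)/def2-SVP in the gas phase and a barrier is counted from the separated molecules, unless something else is named. On this footing, the step has a barrier of 4.6 kcal/mol in electronic energy above the separated molecules at ωB97M-V/def2-TZVP//B3LYP-D3(BJ)/def2-SVP in the gas phase.

What happens once zero-point energy is counted? The saddle point then has a barrier of 6.2 kcal/mol in electronic energy with zero-point energy above the separated molecules at ωB97M-V/def2-TZVP//B3LYP-D3(BJ)/def2-SVP in the gas phase. Going from electronic energy to electronic energy with zero-point energy at B3LYP-D3(BJ)/def2-SVP in the gas phase raises the barrier, counted from the separated molecules, by 1.6 kcal/mol.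

And with enthalpy? The calculation arrives at a barrier of 5.5 kcal/mol in enthalpy above the separated molecules at ωB97M-V/def2-TZVP//B3LYP-D3(BJ)/def2-SVP in the gas phase. Going from electronic energy to enthalpy at B3LYP-D3(BJ)/def2-SVP in the gas phase moves the barrier, counted from the separated molecules, by 0.9 kcal/mol: the two values count as about the same.

Where does the free energy place it? The free energy of activation is the difference in Gibbs free energy between the saddle point and the separated reactants in their standard state, the quantity that enters the rate constant of transition state theory. For this step, the calculation has a barrier of 18.2 kcal/mol in free energy (harmonic, 1 atm) above the separated molecules at ωB97M-V/def2-TZVP//B3LYP-D3(BJ)/def2-SVP in the gas phase. Going from electronic energy to free energy (harmonic, 1 atm) at B3LYP-D3(BJ)/def2-SVP in the gas phase raises the barrier, counted from the separated molecules, by 13.6 kcal/mol.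

Does the treatment of the low modes move that value? The same saddle point now stands at a barrier of 18.4 kcal/mol in free energy (low modes after Grimme, 1 atm) above the separated molecules at ωB97M-V/def2-TZVP//B3LYP-D3(BJ)/def2-SVP in the gas phase. Going from electronic energy to free energy (low modes after Grimme, 1 atm) at B3LYP-D3(BJ)/def2-SVP in the gas phase raises the barrier, counted from the separated molecules, by 13.8 kcal/mol.

The last choice is the standard state. Harmonic modes then give a barrier of 16.3 kcal/mol in free energy (harmonic, 1 M) above the separated molecules at ωB97M-V/def2-TZVP//B3LYP-D3(BJ)/def2-SVP in the gas phase. Low modes after Grimme give a barrier of 16.5 kcal/mol in free energy (low modes after Grimme, 1 M) above the separated molecules at ωB97M-V/def2-TZVP//B3LYP-D3(BJ)/def2-SVP in the gas phase.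

Where does the step lead? It ends with a reaction energy that comes to -53.9 kcal/mol in electronic energy between the minima at the two ends of the path at ωB97M-V/def2-TZVP//B3LYP-D3(BJ)/def2-SVP in the gas phase. The same path has a reaction energy that comes to -46.8 kcal/mol in electronic energy between the minima at the two ends of the path at B3LYP-D3(BJ)/def2-SVP in the gas phase.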